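How close does a forecast made from the structures alone come to the calculated transition state of this step?

Let us begin with what the forecaster had in front of it. It saw the structures, the bonds that change, the level and the medium. It saw no number of the calculation. The reaction it looked at is `C/[N+:6]([CH2-:2])=[CH:7]/[C:1](C)=O.CO[C:9](C)=[CH2:4]>>CO[C@@:9]1(C)[C@@H:7]([C:1](C)=O)[N:6](C)[CH2:2][CH2:4]1`. As drawn, from left to right, this step is a 1,3-dipolar cycloaddition of an azomethine ylide to an alkene. Partner A is `[CH2-:2]/[N+:6](C)=[CH:7]\[C:1](C)=O`, which bears C1, C2, N6 and C7, and partner B is `[CH2:4]=[C:9](C)OC`, which bears C4 and C9.

Read the structures with me. In partner A, N6 has a formal positive charge and carries a methyl group, the methylene end C2 and the carbon C7. C2 has a formal negative charge. C7 bears the acetyl group, whose carbonyl carbon is C1. In partner B, C9 bears a methoxy group and a methyl group, and C4 is the methylene end of the double bond. Two bonds form, C2-C4 and C7-C9, and C9-C4 and N6-C7 each drop to a single bond. The product holds a five-membered ring with one nitrogen in it. Keep these atoms in view; every later question is about them.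

The forecaster reasoned that the acetyl group would pull density away from C7 and make it the electrophilic end of the dipole, but was probably mistaken: the acetyl group stabilises negative charge on C7, leaving C2 as the likelier electrophilic end. It reasoned that the methoxy group on C9 would push density onto C4. The forecaster judged that C4 would then be the nucleophilic end of partner B. From its probably mistaken premise about C7, the forecaster concluded that the pairing of C2 with C4 and C7 with C9 would be mismatched in polarity. On that view, such a pairing should gain little from charge transfer. The forecaster expected a higher barrier from it than from the supposedly matched alternative. The forecaster expected a further cost at the approach of C9 to C7, since both carbons would bring substituents into that contact. The forecaster expected C2-C4 to be the shorter contact at the transition state since two methylene carbons would meet there, and it expected C7-C9 to be the longer one. The forecaster concluded that the transition state would be central, midway between reactants and product.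

Now to the calculation, one item at a time. Let us take the questions in the order in which a chemist meets them: what does the saddle point look like, how long are the contacts, how far have the bonds come, and what does it all cost?

Start with the saddle point itself. The optimised structure has a single imaginary frequency of 409i cm-1, and the path runs in one stage. For a yardstick, take the finished ring, which has C2-C4 measuring 1.54 Å at the product end of the path and C7-C9 measuring 1.59 Å.

How long are the contacts on the way there? The calculation has C2-C4 measuring 2.05 Å at the transition state. The forecast of 2.20 Å for C2-C4 came out 0.15 Å too long, which counts as a hit. The other contact comes out with C7-C9 measuring 2.80 Å. The forecast of 2.50 Å for C7-C9 came out 0.30 Å too short.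

A length alone leaves open how far a bond has come, and for that you need a second yardstick: bond orders are Wiberg bond orders in the IAO basis and charges are IAO charges, at B3LYP-D3(BJ)/def2-SVP. The saddle point carries a C2-C4 bond order of 0.48 at the transition state and a C7-C9 bond order of 0.15. C2-C4 has covered 47% of the way to its product bond order, and C7-C9 has covered 17% of the way to its product bond order. The two forming bonds have made 32% of their change in bond order on average. The motion across the saddle divides as well: C2-C4 makes up 87% of the stretching of the two forming bonds in the imaginary mode, and C7-C9 makes up 13% of the stretching of the two forming bonds in the imaginary mode. Along the path C2-C4 changes before C7-C9. The blind forecast that the transition state would be central does not hold: the saddle point is early.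

That leaves the energy, and a word on the footing comes before any figure: here the level is ωB97M-V/def2-TZVP//B3LYP-D3(BJ)/def2-SVP in the gas phase, energies are told in electronic energy and a barrier is measured from the separated molecules, save where something else is named. Each partner has to change shape to reach the saddle point, and the electronic distortion energy of partner B at B3LYP-D3(BJ)/def2-SVP in the gas phase, 9.7 kcal/mol, is smaller than that of partner A, 13.4 kcal/mol. Set beside that cost stands an electronic interaction energy of -20.5 kcal/mol between the two distorted partners at the transition state at B3LYP-D3(BJ)/def2-SVP in the gas phase. Across the whole step the calculation arrives at a -50.2 kcal/mol reaction energy at ωB97M-V/def2-TZVP//B3LYP-D3(BJ)/def2-SVP in the gas phase, in electronic energy, between the separate, relaxed molecules of the two sides.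

Last comes the barrier itself. On the geometries optimised at B3LYP-D3(BJ)/def2-SVP, the saddle point's and those of the minima on both sides, the barrier in electronic energy above the separated molecules in the gas phase comes to 2.7 kcal/mol at B3LYP-D3(BJ)/def2-SVP, 12.5 kcal/mol at B3LYP/6-31G(d), 8.1 kcal/mol at B3LYP-D3(BJ)/def2-TZVP, 9.1 kcal/mol at M06-2X/def2-TZVP and 9.2 kcal/mol at ωB97M-V/def2-TZVP. The blind forecast of 17.0 kcal/mol for the barrier in electronic energy above the separated molecules at ωB97M-V/def2-TZVP//B3LYP-D3(BJ)/def2-SVP in the gas phase came out 7.8 kcal/mol too high.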